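Question: how high is the barrier of the step `CN1[CH2:5][CH:8]=[C:2](c2cccc(C#N)c2)[CH2:3]1>>Cn1[cH:5][cH:8][c:2](-c2cccc(C#N)c2)[cH:3]1.[H][H]` at each of six levels of theory, and how far does each value lie from the one at the level that supplied the geometry?

The answer starts with the bonds. H5-H3 forms, H5-C5 breaks and C3-H3 breaks, so two bonds to hydrogen are lost and one new bond joins the two hydrogen atoms. The five-membered ring holds the nitrogen, which carries a methyl group, and the carbons C5, C8, C2 and C3. C2 carries a phenyl ring with a cyano group on it. H5 stands on C5 and H3 stands on C3, and both of these carbons are bonded to the nitrogen. Within the ring, C5-C8 gains double-bond character, C2-C3 gains double-bond character, and C8-C2 drops to a single bond. The step drawn here, read from left to right, is a loss of dihydrogen from a five-membered ring (a 1,4-elimination across the ring).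

The saddle point and the minima on both sides were optimised at B3LYP-D3(BJ)/def2-SVP in the gas phase. Every other level is a single point on those geometries. Three questions are open. What barrier does each level give? What reaction energy does each level give? How far does each barrier lie from the value at the level of the geometry?

For what comes next, energies are given in electronic energy at B3LYP-D3(BJ)/def2-SVP in the gas phase, unless something else is named, and a barrier is counted from the reactant at its lowest located minimum. The reference for this saddle point is a barrier in electronic energy above the reactant at its lowest located minimum at B3LYP-D3(BJ)/def2-SVP in the gas phase that comes to 45.6 kcal/mol. The first single point brings a barrier in electronic energy above the reactant at its lowest located minimum at B3LYP/6-31G(d)//B3LYP-D3(BJ)/def2-SVP in the gas phase that comes to 49.9 kcal/mol. The second has a barrier in electronic energy above the reactant at its lowest located minimum at B3LYP-D3(BJ)/def2-TZVP//B3LYP-D3(BJ)/def2-SVP in the gas phase that comes to 46.3 kcal/mol. The third has a barrier in electronic energy above the reactant at its lowest located minimum at PBE0-D3(BJ)/def2-TZVP//B3LYP-D3(BJ)/def2-SVP in the gas phase that comes to 44.8 kcal/mol. The fourth brings a barrier in electronic energy above the reactant at its lowest located minimum at M06-2X/6-311+G(d,p)//B3LYP-D3(BJ)/def2-SVP in the gas phase that comes to 48.9 kcal/mol. The last of the single points has a barrier in electronic energy above the reactant at its lowest located minimum at M06-2X/def2-TZVP//B3LYP-D3(BJ)/def2-SVP in the gas phase that comes to 48.7 kcal/mol.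

Now the two ends of the step, with `CN1CC=C(c2cccc(C#N)c2)C1` on one side and `Cn1ccc(-c2cccc(C#N)c2)c1` and dihydrogen on the other. The calculation separates them by a 3.9 kcal/mol reaction energy in electronic energy between the separate, relaxed molecules of the two sides at B3LYP-D3(BJ)/def2-SVP in the gas phase. The next two single points give a 4.1 kcal/mol reaction energy in electronic energy between the separate, relaxed molecules of the two sides at B3LYP/6-31G(d)//B3LYP-D3(BJ)/def2-SVP in the gas phase and a 2.7 kcal/mol reaction energy in electronic energy between the separate, relaxed molecules of the two sides at B3LYP-D3(BJ)/def2-TZVP//B3LYP-D3(BJ)/def2-SVP in the gas phase. The third single point gives a 6.2 kcal/mol reaction energy in electronic energy between the separate, relaxed molecules of the two sides at PBE0-D3(BJ)/def2-TZVP//B3LYP-D3(BJ)/def2-SVP in the gas phase. The remaining two give a 4.8 kcal/mol reaction energy in electronic energy between the separate, relaxed molecules of the two sides at M06-2X/6-311+G(d,p)//B3LYP-D3(BJ)/def2-SVP in the gas phase and a 3.5 kcal/mol reaction energy in electronic energy between the separate, relaxed molecules of the two sides at M06-2X/def2-TZVP//B3LYP-D3(BJ)/def2-SVP in the gas phase.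

That leaves the third question, taken in the same order of levels. To begin with, going from B3LYP-D3(BJ)/def2-SVP to B3LYP/6-31G(d)//B3LYP-D3(BJ)/def2-SVP, in electronic energy in the gas phase, raises the barrier, counted from the reactant at its lowest located minimum, by 4.3 kcal/mol. For the second single point, going from B3LYP-D3(BJ)/def2-SVP to B3LYP-D3(BJ)/def2-TZVP//B3LYP-D3(BJ)/def2-SVP, in electronic energy in the gas phase, moves the barrier, counted from the reactant at its lowest located minimum, by 0.8 kcal/mol, which counts as about the same. For the third, going from B3LYP-D3(BJ)/def2-SVP to PBE0-D3(BJ)/def2-TZVP//B3LYP-D3(BJ)/def2-SVP, in electronic energy in the gas phase, moves the barrier, counted from the reactant at its lowest located minimum, by 0.7 kcal/mol, which counts as about the same. For the fourth, going from B3LYP-D3(BJ)/def2-SVP to M06-2X/6-311+G(d,p)//B3LYP-D3(BJ)/def2-SVP, in electronic energy in the gas phase, raises the barrier, counted from the reactant at its lowest located minimum, by 3.3 kcal/mol. Finally, going from B3LYP-D3(BJ)/def2-SVP to M06-2X/def2-TZVP//B3LYP-D3(BJ)/def2-SVP, in electronic energy in the gas phase, raises the barrier, counted from the reactant at its lowest located minimum, by 3.1 kcal/mol.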